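Question: for the rearrangement `C/[CH:8]=[CH:9]/[CH2:7][O:4]/[CH:5]=[CH:1]/C1CCCC1>>C[C@@H:8]([CH:9]=[CH2:7])[C@H:1](C1CCCC1)[CH:5]=[O:4]`, say which bonds change, where on the path the transition state lies, in what order the two main bonds change, and how high the barrier is.

The bonds change in a ring of six atoms at the transition state, and its shape is a boat. Going round, the ring runs from C1 to C5, then O4, C7, C9 and C8. In the reactant `C/[CH:8]=[CH:9]/[CH2:7][O:4]/[CH:5]=[CH:1]/C1CCCC1` five of the six links exist. C1 and C5 share a double bond, C5 is bound to the ether oxygen O4, O4 carries the methylene carbon C7, C7 is bound to C9, and C9 and C8 share the second double bond. The missing link lies between the two ends, C1 and C8. C1 bears the cyclopentyl group and C8 bears a methyl group.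

The product `C[C@@H:8]([CH:9]=[CH2:7])[C@H:1](C1CCCC1)[CH:5]=[O:4]` shows what has to happen. C1-C8 forms. O4-C7 breaks. C5-O4 rises to a double bond, giving the aldehyde group. C7-C9 rises to a double bond, giving the vinyl group. C1-C5 drops to a single bond, and C9-C8 drops to a single bond. One bond forms and one breaks, and four others change their order. C1 and C8 both become stereocentres in the product.

Three things are open. Where do the atoms stand at the two ends of the stretch in which the bonds change? Where in that stretch is the transition state? Do the forming and the breaking bond change together or one after the other?

Two conventions come in at this point. For the energies, the level is B3LYP-D3(BJ)/def2-SVP in the gas phase and the energies are given in electronic energy, unless something else is named; a barrier is counted from the minimum at the reactant end of the path. For the bonds, by bond order is meant the Wiberg bond order in the IAO basis, by charge the IAO charge.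

Start at the reactant end and look at the gap between the two ring ends C1 and C8, and at the ether link from O4 to C7. In the calculation, at 2% of the stretch of the path in which the bonds change the electronic energy at B3LYP-D3(BJ)/def2-SVP in the gas phase is 17.8 kcal/mol above the minimum at the reactant end of the path, with C1-C8 at 2.76 Å (bond order 0.03), O4-C7 at 1.50 Å (0.86).

The next thing to look for is the top of the path. On this scale, the transition state lies at 41% of the stretch of the path in which the bonds change. The computed profile has a barrier in electronic energy above the minimum at the reactant end of the path at B3LYP-D3(BJ)/def2-SVP in the gas phase that comes to 31.2 kcal/mol. A single-point energy on the same geometries yields a barrier in electronic energy above the minimum at the reactant end of the path at ωB97M-V/def2-TZVP//B3LYP-D3(BJ)/def2-SVP in the gas phase that comes to 37.9 kcal/mol.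

Now the sequence of the two main bonds. The computed bond orders show that along the path C1-C8 lags behind O4-C7.

What remains is the product end, where the same two atom pairs are to be looked at again, the carbon pair now as a bond and the oxygen-carbon pair as a gap. Here at 96% of the stretch of the path in which the bonds change the electronic energy at B3LYP-D3(BJ)/def2-SVP in the gas phase is 9.7 kcal/mol above the minimum at the reactant end of the path, with C1-C8 at 1.80 Å (bond order 0.84), O4-C7 at 2.56 Å (0.02).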